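`COC[C@:4]1(C)[CH2:5][C:8](=O)[O:6]1`

Notes on cutting a small ring two ways. C4 bears no hydrogen: it carries a methyl group and a methoxymethyl group, and in the ring it is bonded to O6 and C5. C5 is a ring methylene, with C4 on one side and C8 on the other. C8 is the carbonyl carbon, and it holds the exocyclic oxygen and is bonded to O6. O6 therefore links C4 and C8. The whole molecule is `COC[C@:4]1(C)[CH2:5][C:8](=O)[O:6]1`, with a four-membered ring of one oxygen and three carbons.

That ring can be cut along two diagonals, and each cut takes out two opposite ring bonds. One branch is the loss of a ketene, `COC[C@:4]1(C)[CH2:5][C:8](=O)[O:6]1>>COC[C:4](C)=[O:6].O=[C:8]=[CH2:5]`. Here C5-C4 and O6-C8 break, C5-C8 rises to a double bond and C4-O6 rises to a double bond. The fragments are `C=C=O` and `COCC(C)=O`. The other branch is the loss of carbon dioxide, `COC[C@:4]1(C)[CH2:5][C:8](=O)[O:6]1>>COC[C:4](C)=[CH2:5].O=[C:8]=[O:6]`. Here C5-C8 and C4-O6 break, C5-C4 rises to a double bond and O6-C8 rises to a double bond. That gives `O=C=O` and the alkene `C=C(C)COC`.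

From the structures one would expect the fragments to matter. The forecaster reasoned that carbon dioxide was an exceptionally stable molecule. It argued that the new carbon-oxygen double bond would start to form as the ring opened, and that the transition state would inherit part of that downhill run. The forecaster thought that ketene was a reactive, high-energy fragment and that the ketone partner would not make up for it. It reasoned that the ketene barrier should therefore be the higher one. The substitution at C4 should matter as well. The forecaster expected that positive character would develop on C4 and that its alkyl groups would stabilise it. The forecaster argued that the ketene path would have to cleave a plain carbon-carbon bond with no comparable polar assistance. The forecaster expected that both effects would point the same way and that loss of carbon dioxide would have the lower barrier. It also guessed a figure for the gap.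

What follows is electronic energy at ωB97M-V/def2-TZVP on geometries from B3LYP-D3(BJ)/def2-SVP in the gas phase wherever nothing else is named, with each barrier counted from the reactant at its lowest located minimum. The blind forecast that the loss of carbon dioxide path would have the lower barrier holds: the barrier in electronic energy above the reactant at its lowest located minimum at ωB97M-V/def2-TZVP//B3LYP-D3(BJ)/def2-SVP in the gas phase on the loss of a ketene path, 56.8 kcal/mol, is higher than that on the loss of carbon dioxide path, 38.7 kcal/mol. As for the size of the separation, the blind forecast of 15.0 kcal/mol for the gap by which the loss of carbon dioxide path would lie below the other, both barriers taken in electronic energy above the reactant at its lowest located minimum at ωB97M-V/def2-TZVP//B3LYP-D3(BJ)/def2-SVP in the gas phase, came out 3.1 kcal/mol too small.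

Now the transition states themselves, branch by branch. For what comes next, by bond order is meant the Wiberg bond order in the IAO basis, by charge the IAO charge, at B3LYP-D3(BJ)/def2-SVP. The transition state is central in both paths. Following the ring apart, the calculation has C5-C4 at 2.35 Å and O6-C8 at 1.67 Å at the transition state of the loss of a ketene path. The other branch comes to C5-C8 at 1.74 Å and C4-O6 at 2.22 Å at the transition state of the loss of carbon dioxide path, and at the transition state of the loss of carbon dioxide path, C5-C8 is less advanced than C4-O6.

Back to the energies. In the calculation, the barrier in electronic energy above the reactant at its lowest located minimum at ωB97M-V/def2-TZVP//B3LYP-D3(BJ)/def2-SVP in the gas phase of the loss of a ketene path lies 18.1 kcal/mol above that of the loss of carbon dioxide path, and the loss of carbon dioxide path is favoured over the loss of a ketene path, of the paths computed. On the product side, the reaction energy in electronic energy between the separate, relaxed molecules of the two sides at ωB97M-V/def2-TZVP//B3LYP-D3(BJ)/def2-SVP in the gas phase on the loss of a ketene path, 30.1 kcal/mol, is higher than that on the loss of carbon dioxide path, -4.8 kcal/mol. For later reference, the barrier in electronic energy above the reactant at its lowest located minimum at B3LYP-D3(BJ)/def2-SVP in the gas phase on the loss of a ketene path, 52.9 kcal/mol, is higher than that on the loss of carbon dioxide path, 33.8 kcal/mol.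

Next, the charges at the two saddle points, one ring atom at a time. On the ring methylene, the charge on C5 at the transition state of the loss of a ketene path, -0.48 e, is more negative than that at the transition state of the loss of carbon dioxide path, -0.38 e. At the substituted carbon, the charge on C4 at the transition state of the loss of a ketene path, 0.36 e, is more positive than that at the transition state of the loss of carbon dioxide path, 0.26 e. At the ring oxygen, the charge on O6 at the transition state of the loss of carbon dioxide path, -0.55 e, is more negative than that at the transition state of the loss of a ketene path, -0.39 e. At the carbonyl carbon, the charge on C8 at the transition state of the loss of carbon dioxide path, 0.57 e, is more positive than that at the transition state of the loss of a ketene path, 0.46 e.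

Does the charge on C8 at the transition state go along with the barrier?

In this pair the lower barrier in electronic energy above the reactant at its lowest located minimum at ωB97M-V/def2-TZVP//B3LYP-D3(BJ)/def2-SVP in the gas phase goes with the more positive charge on C8 at the transition state.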